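`C[C:2](=O)[O:6][C:4](C(N)=O)=[CH2:3]`

The ring of atoms in which the bonds change at the saddle point has four members, C2, O6, C4 and C3, in the reaction `C[C:2](=O)[O:6][C:4](C(N)=O)=[CH2:3]>>C[C:2](=O)[CH2:3][C:4](C(N)=O)=[O:6]`. The bonds that change in this step: a carbon-carbon bond forms, a carbon-oxygen bond breaks, a carbon-oxygen single bond becomes a double bond and a carbon-carbon double bond becomes a single bond; the members of its class, steps that start from one molecule, drawn from a public data set and recomputed here, share this pattern. For the class it counts which bonds change and which of them share an atom, nothing else in the molecule; no member has more than 10 non-hydrogen atoms.

The starting material is an enol ester with a primary amide group on the alkene. Its acetyl part is built on C2, the carbonyl carbon, which carries the methyl group and the carbonyl oxygen. That carbon is tied through the single bond C2-O6 to the ester oxygen O6, and O6 is tied in turn by a single bond to C4. C4 is an alkene carbon: besides O6 it bears the amide group, and it has a double bond to C3. C3 is the methylene end of the alkene, with two hydrogens and nothing else on it. C2 and C3 share no bond in the drawing; the only link between them runs through O6 and C4.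

In this step C3-C2 forms and C2-O6 breaks, so the acetyl group leaves oxygen and ends up on carbon. C4-O6 rises to a double bond and C3-C4 drops to a single bond. The product, `C[C:2](=O)[CH2:3][C:4](=[O:6])C(N)=O`, is a diketone amide: C3 is now a methylene bearing the acetyl group, and C4 is a ketone carbon bearing the amide group.

Measured from the minimum at the reactant end of the path, the two barriers share one level, B3LYP-D3(BJ)/def2-SVP, which also gave geometries and harmonic frequencies; the gas counts as ideal, 1 atm, 298.15 K; in this class one molecule passes through the saddle point. A free energy of activation holds more than the electronic barrier: the changes in zero-point energy and thermal enthalpy, and the entropy change times minus the temperature. In electronic energy the barrier is 43.5 kcal/mol, in free energy 42.5 kcal/mol: this step's correction comes to -1.0 kcal/mol. 79 steps of the class are counted: their median correction is -1.8 kcal/mol, and four of five run from -3.5 kcal/mol to -0.3 kcal/mol; this step's correction lies inside that range. Taking 1.8 kcal/mol off the electronic barrier of each of these steps gave the one in free energy to within 1.7 kcal/mol in at least four cases in five: the margin to keep. 43.5 kcal/mol less 1.8 kcal/mol leaves 41.7 kcal/mol; computed: 42.5 kcal/mol; the gap, 0.8 kcal/mol, lies inside the margin.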